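`C[CH:7]=[C:6]=O.CC(C)(C)[CH:4]=[O:8]`

Two bonds have to be made: C7-C4 and C6-O8. No bond breaks outright. C7-C6 drops to a single bond. C4-O8 drops to a single bond as well.

Now the partners. The ketene `C[CH:7]=[C:6]=O` brings C7, which carries the methyl group, and C6, which carries the outer oxygen. The aldehyde `CC(C)(C)[CH:4]=[O:8]` brings C4, which carries the tert-butyl group, and O8. C7 joins C4 and C6 joins O8, so a ring closes. I count its atoms: C4, C7, C6, O8. That makes four. The product is `C[C@H:7]1[C:6](=O)[O:8][C@H:4]1C(C)(C)C`, and C6 keeps its outer oxygen as the carbonyl group of that ring.

I settle the structures next. The saddle point and the minima on both sides were optimised at B3LYP-D3(BJ)/def2-SVP, in the gas phase. Every other level I use is a single point on those structures. Three questions are open. How high is the barrier? What is the reaction energy? How far does each number differ from one level to the next?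

What follows is electronic energy at B3LYP-D3(BJ)/def2-SVP in the gas phase wherever nothing else is named, with each barrier counted from the separated molecules. I start at the level of the geometry. This step has a 21.2 kcal/mol barrier in electronic energy above the separated molecules at B3LYP-D3(BJ)/def2-SVP in the gas phase. For the two ends of the step I get a reaction energy in electronic energy between the separate, relaxed molecules of the two sides at B3LYP-D3(BJ)/def2-SVP in the gas phase that comes to -30.6 kcal/mol. Those two numbers are my reference, and I write them down.

Now I take one functional after another and stay with the same basis set. How high is the barrier at the next level? I get a 28.1 kcal/mol barrier in electronic energy above the separated molecules at B3LYP/def2-SVP//B3LYP-D3(BJ)/def2-SVP in the gas phase. And the two ends? The step now comes with a reaction energy in electronic energy between the separate, relaxed molecules of the two sides at B3LYP/def2-SVP//B3LYP-D3(BJ)/def2-SVP in the gas phase that comes to -24.0 kcal/mol. How far is this barrier from my reference? Going from B3LYP-D3(BJ)/def2-SVP to B3LYP/def2-SVP//B3LYP-D3(BJ)/def2-SVP, in electronic energy in the gas phase, raises the barrier, counted from the separated molecules, by 6.9 kcal/mol.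

I move on to the next functional, with the structures untouched. The same questions apply, in the same order. The saddle point now stands at a 24.7 kcal/mol barrier in electronic energy above the separated molecules at ωB97X-D/def2-SVP//B3LYP-D3(BJ)/def2-SVP in the gas phase. For the two ends I note a reaction energy in electronic energy between the separate, relaxed molecules of the two sides at ωB97X-D/def2-SVP//B3LYP-D3(BJ)/def2-SVP in the gas phase that comes to -36.3 kcal/mol. Now the distance from my reference. Going from B3LYP-D3(BJ)/def2-SVP to ωB97X-D/def2-SVP//B3LYP-D3(BJ)/def2-SVP, in electronic energy in the gas phase, raises the barrier, counted from the separated molecules, by 3.4 kcal/mol.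

That finishes the functionals on this basis set. One basis set remains to try, with the functional and dispersion term of my starting level. What is the barrier now? I get a 19.7 kcal/mol barrier in electronic energy above the separated molecules at B3LYP-D3(BJ)/6-31G(d)//B3LYP-D3(BJ)/def2-SVP in the gas phase. What about the reaction energy? Here the step has a reaction energy in electronic energy between the separate, relaxed molecules of the two sides at B3LYP-D3(BJ)/6-31G(d)//B3LYP-D3(BJ)/def2-SVP in the gas phase that comes to -31.5 kcal/mol. One last distance to write down. Going from B3LYP-D3(BJ)/def2-SVP to B3LYP-D3(BJ)/6-31G(d)//B3LYP-D3(BJ)/def2-SVP, in electronic energy in the gas phase, lowers the barrier, counted from the separated molecules, by 1.6 kcal/mol.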